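`N#Cc1ccc([C@@H:3]2[CH:2]=[CH:9][CH2:4]2)cc1`

Right, let's work through this one together. C3-C4 breaks. That is the one bond lost, and no new bond joins atoms that were apart. Three other bonds change their order. C3-C2 rises to a double bond, C9-C4 rises to a double bond, and C2-C9 drops to a single bond. Whenever we talk about how much of a bond is present, by bond order is meant the Wiberg bond order in the IAO basis, at B3LYP-D3(BJ)/def2-SVP.

You can see all of this in the 4-cyanophenyl member: `N#Cc1ccc([C@@H:3]2[CH:2]=[CH:9][CH2:4]2)cc1>>N#Cc1ccc(/[CH:3]=[CH:2]/[CH:9]=[CH2:4])cc1`. Read the reactant ring atom by atom. It has four atoms. C3 carries the aryl group and one hydrogen, C2 and C9 share the double bond, and C4 is a methylene carbon bonded to both C9 and C3. Break C3-C4 and the ring opens into a chain of four carbons, running C3, C2, C9, C4, with the aryl group on C3 and C4 as the methylene end: the diene `C=C/C=C/c1ccc(C#N)cc1`. All ten members make this same change in these same four carbons.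

What differs from member to member? Only the group on C3. In every member that group is a six-membered ring, joined to C3 through one ring carbon. In eight members the variation stands on the ring carbon opposite that one, four bonds away from C3. You can sort those eight by the atom attached there. Carbon is attached in the 4-cyanophenyl, 4-acetylphenyl, 4-(trifluoromethyl)phenyl and 4-(methoxycarbonyl)phenyl members. A halogen is attached in the 4-bromophenyl and 4-chlorophenyl members. Oxygen is attached in the 4-hydroxyphenyl member, and nitrogen in the 4-(dimethylamino)phenyl member, whose reactant is `CN(C)c1ccc([C@@H]2C=CC2)cc1`.

Two members stand apart from those eight. In the pentafluorophenyl member, `Fc1c(F)c(F)c([C@@H:3]2[CH:2]=[CH:9][CH2:4]2)c(F)c1F`, all five remaining ring carbons carry fluorine, including the two right next to the carbon bonded to C3. In the 4-pyridyl member, `C1=C[C@H](c2ccncc2)C1`, a ring nitrogen occupies the opposite position and carries no substituent at all.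

What is open now? How high is the barrier to this ring opening, and does it shift when the group on C3 changes? Does the reaction energy shift across the members too? And where does the saddle point stand, with C3-C4 at what length?

One convention comes ahead of the numbers: energies are given in electronic energy at ωB97M-V/def2-TZVP//B3LYP-D3(BJ)/def2-SVP in the gas phase, unless something else is named, and a barrier is counted from the reactant at its lowest located minimum.

How high is the climb, then? Take the members in pairs. Start with a carbon-bound group set beside a halogen: the barrier in electronic energy above the reactant at its lowest located minimum at ωB97M-V/def2-TZVP//B3LYP-D3(BJ)/def2-SVP in the gas phase for the 4-cyanophenyl member, 31.8 kcal/mol, and that for the 4-bromophenyl member, 31.3 kcal/mol, are about the same. Now the hydroxy group meets the other halogen: the barrier in electronic energy above the reactant at its lowest located minimum at ωB97M-V/def2-TZVP//B3LYP-D3(BJ)/def2-SVP in the gas phase for the 4-hydroxyphenyl member, 30.6 kcal/mol, and that for the 4-chlorophenyl member, 31.3 kcal/mol, are about the same. Two carbon-bound groups come next: the barrier in electronic energy above the reactant at its lowest located minimum at ωB97M-V/def2-TZVP//B3LYP-D3(BJ)/def2-SVP in the gas phase for the 4-acetylphenyl member, 31.6 kcal/mol, and that for the 4-(trifluoromethyl)phenyl member, 31.8 kcal/mol, are about the same. The ester group then meets the dimethylamino group: the barrier in electronic energy above the reactant at its lowest located minimum at ωB97M-V/def2-TZVP//B3LYP-D3(BJ)/def2-SVP in the gas phase for the 4-(dimethylamino)phenyl member, 29.8 kcal/mol, is lower than that for the 4-(methoxycarbonyl)phenyl member, 31.6 kcal/mol. That leaves the two rings that stood apart: the barrier in electronic energy above the reactant at its lowest located minimum at ωB97M-V/def2-TZVP//B3LYP-D3(BJ)/def2-SVP in the gas phase for the pentafluorophenyl member, 32.1 kcal/mol, and that for the 4-pyridyl member, 32.1 kcal/mol, are about the same. For the whole set, the calculation finds a range of 2.3 kcal/mol between the lowest and the highest value of the barrier in electronic energy above the reactant at its lowest located minimum at ωB97M-V/def2-TZVP//B3LYP-D3(BJ)/def2-SVP in the gas phase in the series.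

Which other quantity can you set beside those barriers? Try the reaction energy, the gap between the closed ring and the open chain. Keep the pairs as they were, and read each one as a unit. The first pair comes to a reaction energy for the 4-cyanophenyl member of -11.4 kcal/mol in electronic energy between the separate, relaxed molecules of the two sides at ωB97M-V/def2-TZVP//B3LYP-D3(BJ)/def2-SVP in the gas phase and a reaction energy for the 4-bromophenyl member of -11.7 kcal/mol in electronic energy between the separate, relaxed molecules of the two sides at ωB97M-V/def2-TZVP//B3LYP-D3(BJ)/def2-SVP in the gas phase. In the second you read a reaction energy for the 4-hydroxyphenyl member of -12.2 kcal/mol in electronic energy between the separate, relaxed molecules of the two sides at ωB97M-V/def2-TZVP//B3LYP-D3(BJ)/def2-SVP in the gas phase and a reaction energy for the 4-chlorophenyl member of -11.7 kcal/mol in electronic energy between the separate, relaxed molecules of the two sides at ωB97M-V/def2-TZVP//B3LYP-D3(BJ)/def2-SVP in the gas phase. The third pair brings a reaction energy for the 4-acetylphenyl member of -11.8 kcal/mol in electronic energy between the separate, relaxed molecules of the two sides at ωB97M-V/def2-TZVP//B3LYP-D3(BJ)/def2-SVP in the gas phase and a reaction energy for the 4-(trifluoromethyl)phenyl member of -11.5 kcal/mol in electronic energy between the separate, relaxed molecules of the two sides at ωB97M-V/def2-TZVP//B3LYP-D3(BJ)/def2-SVP in the gas phase. For the fourth you have a reaction energy for the 4-(dimethylamino)phenyl member of -12.8 kcal/mol in electronic energy between the separate, relaxed molecules of the two sides at ωB97M-V/def2-TZVP//B3LYP-D3(BJ)/def2-SVP in the gas phase and a reaction energy for the 4-(methoxycarbonyl)phenyl member of -11.7 kcal/mol in electronic energy between the separate, relaxed molecules of the two sides at ωB97M-V/def2-TZVP//B3LYP-D3(BJ)/def2-SVP in the gas phase. The final pair stands at a reaction energy for the pentafluorophenyl member of -11.7 kcal/mol in electronic energy between the separate, relaxed molecules of the two sides at ωB97M-V/def2-TZVP//B3LYP-D3(BJ)/def2-SVP in the gas phase and a reaction energy for the 4-pyridyl member of -11.4 kcal/mol in electronic energy between the separate, relaxed molecules of the two sides at ωB97M-V/def2-TZVP//B3LYP-D3(BJ)/def2-SVP in the gas phase.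

Now leave the energies and look at the saddle point itself. Where along the path does it stand? The transition state is central in all ten members.

How long is the breaking bond at that point? Go back to the groups you sorted from the drawings. Among the carbon-bound groups, the optimised structures have C3-C4 at 2.15 Å at the transition state of the 4-cyanophenyl member and C3-C4 at 2.15 Å at the transition state of the 4-acetylphenyl member. The remaining two of that group have C3-C4 at 2.15 Å at the transition state of the 4-(trifluoromethyl)phenyl member and C3-C4 at 2.15 Å at the transition state of the 4-(methoxycarbonyl)phenyl member. The halogen pair shows C3-C4 at 2.15 Å at the transition state of the 4-bromophenyl member and C3-C4 at 2.15 Å at the transition state of the 4-chlorophenyl member. With oxygen and nitrogen attached you meet C3-C4 at 2.15 Å at the transition state of the 4-hydroxyphenyl member and C3-C4 at 2.14 Å at the transition state of the 4-(dimethylamino)phenyl member. And the two rings that stood apart have C3-C4 at 2.15 Å at the transition state of the 4-pyridyl member and C3-C4 at 2.14 Å at the transition state of the pentafluorophenyl member.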